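`C[CH:5]=[N+:7]=[N-:4].C[C:6]#[C:1]C(F)F`

What does replacing the difluoromethyl group on C1 by a dimethoxymethyl group do to the barrier and the transition state of the ring closure drawn as `C[CH:5]=[N+:7]=[N-:4].C[C:6]#[C:1]C(F)F>>C[C@H:5]1[N:7]=[N:4][C:1](C(F)F)=[C:6]1C`?

The second member has `COC(OC)[C:1]#[C:6]C` in place of `C[C:6]#[C:1]C(F)F`, and the diazo partner `C[CH:5]=[N+:7]=[N-:4]` stays the same. Read from the drawing, C1 and C6 are the two alkyne carbons. C6 carries a methyl group, and C5 of the diazo partner carries a methyl group and a hydrogen. C5-C6 forms and N4-C1 forms, so the product has a ring of five atoms. C5-N7 drops to a single bond, and C6-C1, triple in the alkyne, is drawn double in the product. The varied group therefore sits directly on C1, an atom that gains a bond, while its fluorines or oxygens stand on the carbon attached to C1, outside the ring.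

From these structures the forecaster reasoned that the diazo carbon would give electrons into the empty orbital of the alkyne. Any group that pulls electrons from the triple bond should then lower the barrier. The forecaster judged that two fluorines would pull strongly through the bonds, whereas two methoxy groups should pull less. It also expected the two methoxy arms beside the new N4-C1 bond to add a penalty at the transition state. The forecaster concluded that the difluoromethyl member would have the lower barrier, and it guessed how wide the gap would be.

What follows is electronic energy at ωB97M-V/def2-TZVP on geometries from B3LYP-D3(BJ)/def2-SVP in the gas phase, with each barrier counted from the complex of the two partners, wherever nothing else is named. The blind forecast that the difluoromethyl member would have the lower barrier holds: the barrier in electronic energy above the complex of the two partners at ωB97M-V/def2-TZVP//B3LYP-D3(BJ)/def2-SVP in the gas phase for the difluoromethyl member, 17.0 kcal/mol, is lower than that for the dimethoxymethyl member, 20.2 kcal/mol. As to the width of the gap, the blind forecast of 2.5 kcal/mol for the gap by which the difluoromethyl member would lie below the other, both barriers taken in electronic energy above the complex of the two partners at ωB97M-V/def2-TZVP//B3LYP-D3(BJ)/def2-SVP in the gas phase, came out 0.7 kcal/mol too small, which counts as a hit. Member against member, the barrier in electronic energy above the complex of the two partners at ωB97M-V/def2-TZVP//B3LYP-D3(BJ)/def2-SVP in the gas phase of the dimethoxymethyl member lies 3.2 kcal/mol above that of the difluoromethyl member.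

The transition states come next. By bond order is meant the Wiberg bond order in the IAO basis, by charge the IAO charge, at B3LYP-D3(BJ)/def2-SVP. The new bond at C1 is N4-C1, and the new bond at the other alkyne carbon is C5-C6. For these two bonds and their diazo ends, the two members are about the same in the share of its change in bond order that C5-C6 has made, the share of its change in bond order that N4-C1 has made, the charge on C5 and the charge on N4, all at the transition state. The transition state is early in both members.

The alkyne ends of the two bonds are what remains to be examined. At C1, the atom that carries the varied group, the charge on C1 at the transition state of the difluoromethyl member, -0.14 e, is more negative than that at the transition state of the dimethoxymethyl member, -0.11 e. At C6, the end that carries the methyl group, the charge on C6 at the transition state of the dimethoxymethyl member, -0.06 e, is more negative than that at the transition state of the difluoromethyl member, -0.03 e.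

The step closes the ring in both members. For the step as a whole, the reaction energy in electronic energy between the minima at the two ends of the path at ωB97M-V/def2-TZVP//B3LYP-D3(BJ)/def2-SVP in the gas phase for the difluoromethyl member, -56.8 kcal/mol, is lower than that for the dimethoxymethyl member, -52.8 kcal/mol.

Last comes the pair of barriers from the method that supplied the geometries. The difluoromethyl member has a barrier of 15.5 kcal/mol in electronic energy above the complex of the two partners at B3LYP-D3(BJ)/def2-SVP in the gas phase for the difluoromethyl member. The dimethoxymethyl member has a barrier of 19.3 kcal/mol in electronic energy above the complex of the two partners at B3LYP-D3(BJ)/def2-SVP in the gas phase for the dimethoxymethyl member.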